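`Fc1ccc([C:4]2=[C:3](Cl)[C:1](=[O:7])[C:5](=[O:2])[O:8]2)cc1>>[O+:2]#[C-:5].Fc1ccc([C:4](=[O:8])[C:3](Cl)=[C:1]=[O:7])cc1` is the 4-fluorophenyl member and `CC[C:4]1=[C:3](Cl)[C:1](=[O:7])[C:5](=[O:2])[O:8]1>>CC[C:4]([C:3](Cl)=[C:1]=[O:7])=[O:8].[C-:5]#[O+:2]` is the ethyl member. As drawn, from left to right, either reaction is a loss of carbon monoxide from a furan-2,3-dione to an alpha-oxoketene.

What stays the same in both reactions is the skeleton: a five-membered ring of one oxygen and four carbons, with two neighbouring carbonyl groups and a chlorine on the ring. In the labelled drawings the ring runs from O8 to C5, C1, C3 and C4, then back to O8. C5 carries O2 and C1 carries O7, each by a double bond, while C3 carries the chlorine and is double-bonded to C4. Two bonds break, O8-C5 and C5-C1, and no new bond joins atoms that were apart. C5 departs with O2 as carbon monoxide, and C5-O2 rises to a triple bond. O8-C4 rises to a double bond, which makes O8 a ketone oxygen on C4. C3-C4 drops to a single bond and C1-C3 rises to a double bond, so C3, C1 and O7 make up the ketene unit, with the chlorine on C3. The one group that differs sits on C4: a 4-fluorophenyl ring in the 4-fluorophenyl member, with its fluorine para to the point of attachment, and an ethyl group in the ethyl member. C4 is an end of both O8-C4 and C3-C4 and stands next to O8, which loses its bond to C5; neither breaking bond touches C4 itself. The other product, the alpha-oxoketene, carries this group on its ketone carbon, C4.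

Which barrier is the lower is said only for gaps over 1.0 kcal/mol; every barrier below is an electronic energy at B3LYP-D3(BJ)/def2-SVP; one set of geometries, from the gas phase, serves both media; the two barriers have one kind of zero: the reactant at its lowest located minimum. The 4-fluorophenyl member comes to a barrier of 35.4 kcal/mol in the gas phase, the ethyl member to one of 30.9 kcal/mol; the ethyl member's is the lower by 4.5 kcal/mol. In a conductor-like polarizable continuum model of acetonitrile the barrier is 38.4 kcal/mol for the 4-fluorophenyl member and 34.5 kcal/mol for the ethyl member: the two lie 3.9 kcal/mol apart, and the ethyl member has the lower barrier. From the gas phase to the conductor-like model of acetonitrile the 4-fluorophenyl member's barrier moves by +3.0 kcal/mol and the ethyl member's by +3.6 kcal/mol; taken as the ethyl member's barrier less the 4-fluorophenyl member's, the gap is -4.5 kcal/mol in the gas phase and -3.9 kcal/mol in the conductor-like model of acetonitrile, a move of 0.6 kcal/mol. With 345 pairs of 238 reactions of this class counted, by size, the median move is 3.0 kcal/mol for a barrier and 0.4 kcal/mol for a gap, and eight gaps of ten move by 0.9 kcal/mol or less; where the gap is called in the gas phase, in 196 pairs, the order holds in the conductor-like model of acetonitrile in 183, turns in none and is too close to call in 13; this pair is one of those counted. For a further pair of this class, what the gap is in the gas phase serves as the estimate in the conductor-like model of acetonitrile, and 0.9 kcal/mol is what eight of ten keep within; a barrier by itself moves by 3.0 kcal/mol in the median, at least twice as far as a gap (0.4 kcal/mol); these numbers are on the change of medium alone, not on how true the continuum model is. The gap of this pair moves by 0.6 kcal/mol, which lies within the 0.9 kcal/mol of eight in ten; the ethyl member has the lower barrier in the gas phase and in the conductor-like model of acetonitrile alike: the order holds.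

How often such an estimate holds was counted on some computed cases of the class; for further cases it may hold less often.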